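`CC[C:2]#[N+:4][CH2-:1].COC(=O)C[C:3]#[C:8]C`

The forecaster thought of a carbanion-like C1 reaching toward the triple bond on seeing `CC[C:2]#[N+:4][CH2-:1].COC(=O)C[C:3]#[C:8]C>>CC[C:2]1=[N:4][CH2:1][C:3](CC(=O)OC)=[C:8]1C`. The step drawn here, read from left to right, is a 1,3-dipolar cycloaddition of a nitrile ylide to an alkyne. Partner A is `[CH2-:1][N+:4]#[C:2]CC`, which bears C1, C2 and N4, and partner B is `C[C:8]#[C:3]CC(=O)OC`, which bears C3 and C8.

In partner A, C1 is a methylene end joined to N4, and N4 is joined by a triple bond to C2, which carries an ethyl group. As drawn, N4 bears the positive formal charge and C1 the negative one. In partner B, C8 carries a methyl group and C3 carries a methylene that bears the ester group. The product as drawn holds a five-membered ring. There C2 is doubly bonded to N4, C1 is a methylene between N4 and C3, and C3 and C8 share a double bond. C1-C3 and C2-C8 form, and C8-C3 drops to a double bond.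

The forecaster reasoned that the negative charge on C1 sits in a high-lying orbital. It reasoned that donation from C1 into the alkyne should carry the addition. The forecaster judged the alkyne to be only a weak acceptor, since the ester group stands behind a saturated carbon. It reasoned that two weak pi bonds and a high-energy ylide would be traded for two new sigma bonds. The forecaster concluded that the addition would be strongly exothermic. Such an addition should pass through an early transition state with its new bonds still long.

The forecaster pictured C1 as the nucleophilic terminus and C2 as the electrophilic nitrilium carbon, which is probably mistaken, since in a simple nitrile ylide the nucleophilic end is usually the nitrile carbon, here C2. It reasoned that C3 should accept electron density slightly better than C8 because of the ester-bearing methylene. The forecaster expected C1-C3 to be the shorter forming bond at the transition state, and it expected C2-C8 to be considerably longer. The forecaster assumed that the groups on both alkyne carbons would add some resistance to the barrier.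

The place to look next is the saddle point on the calculated path. It carries a single imaginary frequency of 292i cm-1. Of the stretching of the two forming bonds in the imaginary mode, C1-C3 makes up 67%. The path runs in one stage.

Take the contact at the methyl-bearing carbon: the optimised structure has a C2-C8 distance of 2.46 Å at the transition state. The forecast of 2.55 Å for C2-C8 came out 0.09 Å too long, which counts as a hit. At the other new contact, the same structure has a C1-C3 distance of 2.54 Å. The forecast of 2.25 Å for C1-C3 came out 0.29 Å too short. Set side by side, C2-C8 at the transition state, 2.46 Å, is shorter than C1-C3, 2.54 Å. The guess that C1-C3 would be the shorter forming bond did not hold. For comparison, the ring closes with a C2-C8 distance of 1.49 Å at the product end of the path and a C1-C3 distance of 1.50 Å.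

Distances alone leave open how much bonding exists at the saddle point. The charges are IAO charges and the bond orders are of Wiberg's kind, in the IAO basis, at B3LYP-D3(BJ)/def2-SVP. The calculation assigns a bond order of 0.19 for C2-C8 at the transition state and a bond order of 0.19 for C1-C3. Among the bonds already present, the saddle point holds a bond order of 2.58 for C8-C3 and a bond order of 1.46 for C1-N4. The two forming bonds have made 18% of their change in bond order on average, and C1-C3 and C2-C8 are about equally far along at the transition state. For the look of the transition state, the blind forecast that the transition state would be early holds: this is an early transition state.

Across the pair at that point, partner A has given up 0.10 e of charge at the transition state, and partner B has taken up 0.10 e of charge at the transition state. On the carbon of partner A that carries the ethyl group, the path runs from a charge of -0.09 e on C2 at the reactant end of the path to a charge of 0.04 e on C2 at the transition state.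

Energies come next. The setting, unless another is named: electronic energy, ωB97M-V/def2-TZVP//B3LYP-D3(BJ)/def2-SVP, the gas phase, with a barrier measured from the separated molecules. For the whole step the calculation returns a -96.8 kcal/mol reaction energy at ωB97M-V/def2-TZVP//B3LYP-D3(BJ)/def2-SVP in the gas phase, in electronic energy, between the separate, relaxed molecules of the two sides. Partner by partner, the 9.3 kcal/mol of electronic energy to distort partner A, the 8.5 kcal/mol of electronic energy to distort partner B and the electronic interaction energy of -10.2 kcal/mol between them add up to the barrier of 7.6 kcal/mol in electronic energy above the separated molecules at B3LYP-D3(BJ)/def2-SVP in the gas phase. Continuum media enter next: going from the gas phase to the SMD (solvation model based on density) continuum model of toluene at B3LYP-D3(BJ)/def2-SVP, in electronic energy, raises the barrier, counted from the separated molecules, by 2.1 kcal/mol, and going from the gas phase to the SMD (solvation model based on density) continuum model of acetonitrile at B3LYP-D3(BJ)/def2-SVP, in electronic energy, raises the barrier, counted from the separated molecules, by 2.8 kcal/mol. Across the methods tried, the barrier in electronic energy above the separated molecules in the gas phase, always with the saddle point and the minima on both sides as optimised at B3LYP-D3(BJ)/def2-SVP, comes to 7.6 kcal/mol at B3LYP-D3(BJ)/def2-SVP, 12.6 kcal/mol at B3LYP/6-31G(d), 5.9 kcal/mol at B3LYP-D3(BJ)/6-31G(d), 10.9 kcal/mol at M06-2X/def2-TZVP and 10.1 kcal/mol at ωB97M-V/def2-TZVP. The blind forecast of 13.0 kcal/mol for the barrier in electronic energy above the separated molecules at ωB97M-V/def2-TZVP//B3LYP-D3(BJ)/def2-SVP in the gas phase came out 2.9 kcal/mol too high.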